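Look at what sits on the reacting atoms in `O=C1CC[N+:6](=[CH2:8])[N-:9]1.C[C:2](C1CC1)=[CH2:3]>>C[C@:2]1(C2CC2)[N:9]2C(=O)CC[N:6]2[CH2:8][CH2:3]1`. The left-hand molecule is a five-membered ring. N9 carries the negative charge and stands next to the carbonyl group. N6 carries the positive charge and holds the methylene end, C8, by a double bond. In the other molecule, C3 is a plain methylene end with hydrogens alone, while C2 carries a methyl group and a cyclopropyl group. Two new bonds have to form: C8-C3 and N9-C2. C8-N6 drops to a single bond, and C3-C2 drops to a single bond. The product as drawn has two five-membered rings sharing a nitrogen-nitrogen bond.

As drawn, from left to right, this step is a 1,3-dipolar cycloaddition of an azomethine imine to an alkene.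

As a synthetic chemist, I want one thing from a calculation like this: how high is the climb? The trouble is that a single saddle point, here the exo one, can be quoted as several numbers, all of them correct. Which kind of energy am I reading? From which starting point is it counted?

The terms come first. The setting, unless another is named: electronic energy, ωB97M-V/def2-TZVP//B3LYP-D3(BJ)/def2-SVP, the gas phase, with a barrier measured from the separated molecules. On those terms, the step costs a barrier of 6.6 kcal/mol at ωB97M-V/def2-TZVP//B3LYP-D3(BJ)/def2-SVP in the gas phase, in electronic energy, above the separated molecules.

Now I walk through the kinds of energy, one at a time. The zero-point term is the next one, and with it the calculation arrives at a barrier of 8.3 kcal/mol at ωB97M-V/def2-TZVP//B3LYP-D3(BJ)/def2-SVP in the gas phase, in electronic energy with zero-point energy, above the separated molecules. Enthalpy comes out as a barrier of 7.6 kcal/mol at ωB97M-V/def2-TZVP//B3LYP-D3(BJ)/def2-SVP in the gas phase, in enthalpy, above the separated molecules. Free energy brings us to a barrier of 22.3 kcal/mol at ωB97M-V/def2-TZVP//B3LYP-D3(BJ)/def2-SVP in the gas phase, in free energy (harmonic, 1 atm), above the separated molecules. With the low modes handled the Grimme way, the figure is a barrier of 22.3 kcal/mol at ωB97M-V/def2-TZVP//B3LYP-D3(BJ)/def2-SVP in the gas phase, in free energy (low modes after Grimme, 1 atm), above the separated molecules. For a dissolved species, the standard state of a free energy is the fixed reference concentration at which each species is counted. With that reference, the step stands at a barrier of 20.4 kcal/mol at ωB97M-V/def2-TZVP//B3LYP-D3(BJ)/def2-SVP in the gas phase, in free energy (low modes after Grimme, 1 M), above the separated molecules.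

Every figure so far starts from the separated molecules. The two partners also form a complex, and that complex is the other place to start the count. From there, the climb comes to a barrier of 15.1 kcal/mol at ωB97M-V/def2-TZVP//B3LYP-D3(BJ)/def2-SVP in the gas phase, in electronic energy, above the complex of the two partners. Enthalpy from that start gives a barrier of 14.6 kcal/mol at ωB97M-V/def2-TZVP//B3LYP-D3(BJ)/def2-SVP in the gas phase, in enthalpy, above the complex of the two partners. The free-energy figure from the same start is a barrier of 17.4 kcal/mol at ωB97M-V/def2-TZVP//B3LYP-D3(BJ)/def2-SVP in the gas phase, in free energy (low modes after Grimme, 1 M), above the complex of the two partners. How far apart do the two zeros lie? Counted from the complex of the two partners the barrier in electronic energy at B3LYP-D3(BJ)/def2-SVP in the gas phase is 10.2 kcal/mol higher than counted from the separated molecules. One caution: in a basis of this size each partner borrows the other's basis functions once the two are close, which lowers the complex and the transition state by a few kcal/mol against the separated molecules (basis-set superposition).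

That leaves the far end of the path, the product `C[C@@]1(C2CC2)CCN2CCC(=O)N21`. The step has a reaction energy of -33.6 kcal/mol at B3LYP-D3(BJ)/def2-SVP in the gas phase, in electronic energy, between the minima at the two ends of the path. The same step shows a reaction energy of -37.8 kcal/mol at ωB97M-V/def2-TZVP//B3LYP-D3(BJ)/def2-SVP in the gas phase, in electronic energy, between the minima at the two ends of the path.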